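`CS[C:1](=[S:6])[O:9][c:3]1ccc(-c2ncco2)cc1>>CS[C:1]([S:6][c:3]1ccc(-c2ncco2)cc1)=[O:9]`

`CS[C:1](=[S:6])[O:9][c:3]1ccccc1>>CS[C:1]([S:6][c:3]1ccccc1)=[O:9]`

As drawn, from left to right, either reaction is a 1,3 shift of an aryl group from oxygen to sulfur in O-aryl thiono compounds.

One change separates the two reactions: the oxazol-2-yl member has an oxazol-2-yl group on the benzene ring, at the carbon where the hydrogen member has a hydrogen. The rest of the two drawings is identical.

Start with the reactants. In both, the central carbon C1 has three neighbours: S6 through a double bond, O9 through a single bond, and the sulfur of a methylsulfanyl group. O9 links C1 to the benzene ring at C3, which puts the aryl group on oxygen.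

Now the bonds, the same in both members. C3-S6 forms and C3-O9 breaks. C1-S6 drops to a single bond, and O9-C1 rises to a double bond. The methylsulfanyl group stays on C1.

Position of the changed group: it sits on the ring carbon para to C3, three ring bonds away. That carbon gains and loses no bond, and it is not next to an atom that does. The two ring neighbours of C3 carry hydrogen in both members. The oxazol-2-yl group itself is a five-membered ring with one oxygen and one nitrogen, joined to the benzene ring through the carbon between those two atoms.

Products: the aryl group now sits on S6, and C1 is a carbonyl carbon with O9 as its oxygen and two sulfur neighbours. In the hydrogen member, the group on S6 is a plain phenyl ring. In the oxazol-2-yl member, the ring keeps its oxazol-2-yl group para to C3.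

The geometries come from the gas phase for both media; gaps of 1.0 kcal/mol or less are left uncalled; a barrier means, for both members, the height above the reactant at its lowest located minimum; all barriers here are electronic energies from one level, B3LYP-D3(BJ)/def2-SVP.

In the gas phase the calculation gives 39.5 kcal/mol for the oxazol-2-yl member and 40.4 kcal/mol for the hydrogen member, a gap of 0.9 kcal/mol: too close to call.

The oxazol-2-yl member comes to a barrier of 40.2 kcal/mol in a conductor-like polarizable continuum model of acetonitrile, the hydrogen member to one of 41.5 kcal/mol; between the two lies a gap of 1.3 kcal/mol, the oxazol-2-yl member being the lower.

Going from the gas phase to the conductor-like model of acetonitrile, the barrier of the oxazol-2-yl member moves by +0.7 kcal/mol, that of the hydrogen member by +1.1 kcal/mol; the gap, the hydrogen member's barrier less the oxazol-2-yl member's, goes from +0.9 kcal/mol to +1.3 kcal/mol: a move of 0.4 kcal/mol.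

Over 160 counted pairs, made of 145 reactions of this class, 0.3 kcal/mol is the median size of a barrier's move and 0.2 kcal/mol that of a gap's; eight of ten gaps move by 0.6 kcal/mol or less; the order that is called in the gas phase, in 41 pairs, stands in the conductor-like model of acetonitrile in 31, is turned round in none and is too close to call in 10; this pair is one of those counted.

If a further pair of this class is in question, the gap in the conductor-like model of acetonitrile is usually found within 0.6 kcal/mol of the gap in the gas phase; a single barrier moves further, though by less than twice as much: 0.3 kcal/mol in the median against 0.2 kcal/mol; what is counted is what the change of medium does to a pair's gap, not the error of the continuum model.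

This pair's own move of the gap, 0.4 kcal/mol, lies within the 0.6 kcal/mol that covers eight cases of ten; too close to call in the gas phase, the pair's order is called in the conductor-like model of acetonitrile: the oxazol-2-yl member has the lower barrier.

How often such an estimate holds was counted on some computed cases of the class; for further cases it may hold less often.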